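In `[H]/N=[C:9](/C)[CH2:5][CH2:1][N:4](C)N>>[CH2:5]=[CH2:1].[H]/N=[C:9](/C)[N:4](C)N`, N4-C9 has to be made, while C5-C9 and C1-N4 have to be broken. A carbon-nitrogen bond forms, a carbon-carbon bond breaks, a carbon-nitrogen bond breaks and a carbon-carbon single bond becomes a double bond: this pattern the step shares with the other members of its class, steps that start from one molecule, all from two public data sets, all recomputed at one level. The sorting looks at the changing bonds and at which of them share an atom, at nothing beyond in the molecule; the members hold up to 10 non-hydrogen atoms. The reactant is a single open chain. At one end stands C9, an imine carbon: it carries a methyl group, a double bond to a nitrogen that bears one hydrogen, and a single bond to the methylene carbon C5. C5 is joined to a second methylene carbon, C1, and C1 is joined to N4. N4, at the other end of the chain, carries a methyl group and an amino group, whose nitrogen is bonded directly to N4. As drawn, no bond joins C9 and N4. N4-C9 forms between these two ends of the chain, while C5-C9 breaks and C1-N4 breaks. C1-C5 rises to a double bond. At the saddle point the reacting atoms C1, C5, C9 and N4 form a ring of four atoms. Two molecules result. One is ethene, with C1 and C5 as its two methylene ends. In the other, C9 now carries the imine nitrogen, the methyl group and N4, and N4 carries C9, its methyl group and its amino group. Both barriers count from the minimum at the reactant end of the path, at B3LYP-D3(BJ)/def2-SVP in the gas phase, with geometries and harmonic frequencies of that level; in this class one molecule passes through the saddle point. The energy that vibrations keep at absolute zero, the zero-point energy, differs between starting point and saddle point: that difference is added to the electronic barrier. This step has an electronic barrier of 74.2 kcal/mol; with zero-point energy it stands at 71.5 kcal/mol: a correction of -2.7 kcal/mol. -2.6 kcal/mol is the median correction over 387 of the class's steps, and -3.4 kcal/mol to -1.6 kcal/mol holds four in five of them; the step told here lies inside that range. A margin of 1.0 kcal/mol around the electronic barrier less 2.6 kcal/mol took in at least four in five of these steps: keep it for a further step. On this step the rule predicts 71.6 kcal/mol, the calculation finds 71.5 kcal/mol, 0.1 kcal/mol away, inside the margin.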